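Start with what the drawing itself shows: `C[C@H:6]1[CH:8]=[C:9](c2cc(F)cc(F)c2)[CH2:5][C:3](=O)[O:1]1>>C/[CH:6]=[CH:8]\[C:9](c1cc(F)cc(F)c1)=[CH2:5].O=[C:3]=[O:1]`. C6 carries a methyl group and a hydrogen, and it is bonded to the ring oxygen O1 and to C8. C8 bears a single hydrogen and stands in a double bond to C9. C9 carries the difluorophenyl ring with its two fluorine atoms. C5 is a methylene group that links C9 to C3, and C3 is the carbonyl carbon, joined to O1 in the ester group. The ring has six members: O1, C3, C5, C9, C8 and C6. On the right of the arrow stand the diene `C=C(/C=C\C)c1cc(F)cc(F)c1` and carbon dioxide `O=C=O`.

As drawn, from left to right, this step is a retro-hetero-Diels-Alder loss of carbon dioxide from a 3,6-dihydro-2-pyranone to a diene.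

What has to change to get from left to right? C5-C3 and C6-O1 break. C5-C9, C8-C6 and O1-C3 each rise to a double bond, and C9-C8 drops to a single bond. That much is bookkeeping. It leaves four matters open: how many stages the path has, how high it climbs, where its saddle point lies, and which breaking bond moves ahead of the other. Any answer on the bonds needs a measure, and here the charges are IAO charges and the bond orders are of Wiberg's kind, in the IAO basis.

The forecaster reasoned from the structures alone. The forecaster thought the electrons of both breaking bonds would be redistributed around the ring in one cyclic array. It expected a single transition state with no intermediate. The forecaster argued that the two breaking bonds would be unequal. Stretching C6-O1 should build positive character at C6, and that charge should spread over C8, C9 and the difluorophenyl ring. Negative character should gather on the fragment of O1 and the carbonyl oxygen. C6-O1 should therefore lengthen first, and C5-C3 should lag behind. The forecaster thought the cost of cleaving two sigma bonds would be repaid only in part at the saddle point, since the new pi bonds would be only partly formed there. It pictured C6-O1 largely gone at that point and C5-C3 partly intact. It concluded that the transition state would be central.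

Now the calculation. How many stages are there? The blind forecast that the path would run in one stage holds: the path runs in one stage.

Energies need a convention of their own: barriers are counted from the minimum at the reactant end of the path; unless something else is named they are given in electronic energy, in the gas phase, at B3LYP-D3(BJ)/def2-SVP. What do the two breaking bonds look like near the start of the stretch? At 1% of the stretch of the path in which the bonds change the electronic energy at B3LYP-D3(BJ)/def2-SVP in the gas phase is 11.5 kcal/mol above the minimum at the reactant end of the path, with C5-C3 at 1.52 Å (bond order 0.94), C6-O1 at 1.59 Å (0.83).

Next comes the top of the path. How high is it? The calculation finds a 43.0 kcal/mol barrier in electronic energy above the minimum at the reactant end of the path at B3LYP-D3(BJ)/def2-SVP in the gas phase. Beside it stands a 49.5 kcal/mol barrier in electronic energy above the minimum at the reactant end of the path at ωB97M-V/def2-TZVP//B3LYP-D3(BJ)/def2-SVP in the gas phase. The blind forecast of 41.0 kcal/mol for the barrier in electronic energy above the minimum at the reactant end of the path at B3LYP-D3(BJ)/def2-SVP in the gas phase was 2.0 kcal/mol too low, which counts as a hit.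

Where along the stretch does that top lie? The transition state comes at 55% of the stretch of the path in which the bonds change. And what has become of the two bonds at that spot? At 55% of the stretch of the path in which the bonds change the electronic energy at B3LYP-D3(BJ)/def2-SVP in the gas phase is 43.0 kcal/mol above the minimum at the reactant end of the path, with C5-C3 at 1.76 Å (bond order 0.62), C6-O1 at 2.26 Å (0.22). At 55% of that stretch the path is not yet at its end: the energy there lies 42.1 kcal/mol above the minimum at the product end of the path. The calculation gives a 0.9 kcal/mol reaction energy in electronic energy between the minima at the two ends of the path at B3LYP-D3(BJ)/def2-SVP in the gas phase. The blind forecast that the transition state would be central holds: judged by how far the bond changes have come, the transition state is central.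

What remains is the sequence, and a sequence needs more than one point. Ask where each breaking bond reaches the middle of its own change. C6-O1 reaches half of its change at 40% of the stretch of the path in which the bonds change. C5-C3 reaches half of its change at 64% of that stretch. And at the saddle point itself? At the transition state, C6-O1 is further along than C5-C3. That leaves the order over the whole path. The blind forecast that C6-O1 would change before C5-C3 along the path holds: along the path C5-C3 lags behind C6-O1.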